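Bonds to make in `C1C[N+:4]([O-:9])=[CH:1]C1.C[N:8]=[CH2:7]>>C[N:8]1[C@H:1]2CCC[N:4]2[O:9][CH2:7]1`: C1-N8 and O9-C7. The step drawn here, read from left to right, is a 1,3-dipolar cycloaddition of a nitrone to an imine. The nitrone `[O-:9][N+:4]1=[CH:1]CCC1` is a ring of five atoms: N4, C1 and three methylene carbons. N4 carries the formal plus charge, O9 the formal minus charge, and C1 is doubly bonded to N4. The imine `[CH2:7]=[N:8]C` has a methylene end, C7, doubly bonded to N8, and N8 bears a methyl group. No drawn bond is lost outright: C1-N4 drops to a single bond, and N8-C7 drops to a single bond. The product `C[N:8]1[CH2:7][O:9][N:4]2CCC[C@H:1]12` carries no formal charges. Its new ring of five atoms runs C1, N8, C7, O9, N4 and shares C1-N4 with the old ring. C1 is a stereocentre in the product, bonded to N4, N8, a ring carbon and one hydrogen. Only the level of the energy changes: the geometries are those of B3LYP-D3(BJ)/def2-SVP; all energies are electronic energies in the gas phase; reaction energies are differences between the separate, relaxed molecules of the two sides. The reaction energy of this step is -23.3 kcal/mol at B3LYP-D3(BJ)/def2-SVP, -27.7 kcal/mol at ωB97M-V/def2-TZVP: a shift of -4.4 kcal/mol. For this class (73 counted steps), the shift has its median at -2.9 kcal/mol; -5.4 kcal/mol to -1.5 kcal/mol holds eight of ten; among those counted, this step lies inside that span. With a further step of this class in hand, the estimate of the reaction energy at ωB97M-V/def2-TZVP is the value at B3LYP-D3(BJ)/def2-SVP less 2.9 kcal/mol, give or take 2.5 kcal/mol (how far the span above reaches from its median); such a margin covers the move from one level to the other and says nothing of the error left at the second. This step by the rule: -23.3 kcal/mol less 2.9 kcal/mol comes to -26.2 kcal/mol; the calculation at ωB97M-V/def2-TZVP has -27.7 kcal/mol; 1.5 kcal/mol apart, inside the margin.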